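The bonds to be made and those to be reduced in order can be read from the reaction as drawn, `CC(=O)[C:6]#[N+:9][S-:2].C1C[C:1](=[O:8])C1>>CC(=O)[C:6]1=[N:9][S:2][C:1]2(CCC2)[O:8]1`. As drawn, from left to right, this step is a 1,3-dipolar cycloaddition of a nitrile sulfide to a carbonyl group. C6-O8 and S2-C1 are the two bonds that form, and no bond breaks outright. O8-C1 drops to a single bond. C6-N9 is drawn as a triple bond on the left and as a double bond on the right.

The nitrile sulfide, `CC(=O)[C:6]#[N+:9][S-:2]`, is an open chain of three reacting atoms, C6, N9 and S2. A single bond joins N9 to S2, and S2 is bonded to nothing else. N9 carries a formal positive charge and S2 a formal negative charge. C6 bears an acetyl group, attached through that group's carbonyl carbon, and this carbonyl group is drawn unchanged on both sides of the arrow. The partner, `C1C[C:1](=[O:8])C1`, is cyclobutanone, an uncharged four-membered carbon ring. C1 is its carbonyl carbon, a ring atom flanked by two methylene groups, with a third methylene group closing the ring, and O8 is its carbonyl oxygen. The pairing as drawn joins the carbon end of the nitrile sulfide to the oxygen of the ketone and the sulfur end to the carbon of the ketone.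

The product, `CC(=O)[C:6]1=[N:9][S:2][C:1]2(CCC2)[O:8]1`, contains a new five-membered ring of C6, N9, S2, C1 and O8, and no formal charge remains. C1 is now a spiro centre, bearing O8, S2 and the two methylene groups of the cyclobutane ring. C6 bears the acetyl group, O8 and a double bond to N9.

Electronic energies in the gas phase, barriers from the separated molecules; both levels on geometries from B3LYP-D3(BJ)/def2-SVP. Between B3LYP-D3(BJ)/def2-SVP and ωB97M-V/def2-TZVP this step's barrier moves by +2.3 kcal/mol: from 4.2 kcal/mol to 6.5 kcal/mol. Among the 42 steps of its class computed alike the median move is +2.8 kcal/mol; between +2.0 kcal/mol and +3.9 kcal/mol lie eight of ten: this step lies inside that span. A next step of this class computed alike: its barrier at B3LYP-D3(BJ)/def2-SVP plus the class's median, give or take 1.1 kcal/mol, is what to expect at ωB97M-V/def2-TZVP: it held in eight of ten or more of these steps. For this step too the sum came within the allowance: 7.0 kcal/mol, 0.5 kcal/mol from its barrier at ωB97M-V/def2-TZVP; with nothing added the two barriers lie 2.3 kcal/mol apart; this step is itself among the 42 steps counted.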